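The problem as it is set: the two molecules `C=CC=O` and `C/C=C\O` combine to one product in the step `C=[CH:2][CH:9]=O.C/[CH:7]=[CH:5]\O>>C=[CH:2][CH:7](C)[CH:5](O)[CH:9]=O`. How high is the barrier, and where between the two sides does the transition state stand? On the convention of the answer: the level is B3LYP-D3/TZVP in the gas phase and the energies are given in electronic energy, unless something else is named; a barrier is counted from the separate reactants, each as the data set optimised it on its own. The RGD1 data set reports no path followed from this saddle point at a DFT level; it assigned the saddle point to this reaction with a trained classifier; the energies, at B3LYP-D3/TZVP, are the set's own, and the bond orders and charges are ours, at B3LYP-D3(BJ)/def2-SVP on the set's geometries.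

What has to be known before anything else? Which bonds change. In the reactants C2 and C9 are bonded to each other, C2 as part of a vinyl group and C9 as the aldehyde carbon, and C5 and C7 are joined by a double bond, with the hydroxyl group on C5 and a methyl group on C7. In the product C7 sits between C2 and C5, and C5 sits between C7 and C9. So C5-C9 forms, C7-C2 forms, C9-C2 breaks, and C5-C7 drops to a single bond. The four reacting atoms make a ring of four at the saddle point.

What would one say of the height from the structures alone? The forecaster reasoned that neither new bond would profit from a polar match between its two carbons. It reasoned that a single bond between carbons would have to be cleaved in a four-membered array while both partners should give up their conjugation. The forecaster concluded that the barrier should be among the costliest of one-step processes. The calculation gives a barrier of 57.4 kcal/mol in electronic energy at B3LYP-D3/TZVP in the gas phase (above the separate reactants, each as the data set optimised it on its own). On this height: the blind forecast of 68.0 kcal/mol for the barrier in electronic energy at B3LYP-D3/TZVP in the gas phase (above the separate reactants, each as the data set optimised it on its own) lies 10.6 kcal/mol over the calculated value.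

What does the other side look like in energy? The calculation gives a -18.0 kcal/mol reaction energy in electronic energy at B3LYP-D3/TZVP in the gas phase (between the molecules of the two sides, each as the data set optimised it on its own). For the way back it gives a 75.4 kcal/mol reverse barrier in electronic energy at B3LYP-D3/TZVP in the gas phase (above the product as the data set optimised it on its own).

How does the ring of four look at the saddle point? The forecaster expected the cleaving bond to be stretched well past a normal length. It thought that the contact between the methyl-bearing carbon and the vinyl carbon would be the longer of the two, since the forecaster judged the vinyl carbon a poor partner for it. The calculated geometry has C5-C9 at 1.64 Å and C7-C2 at 2.05 Å and C9-C2 at 1.66 Å at the transition state. On the forming contact: the forecast of 2.20 Å for C7-C2 is 0.15 Å longer than the calculated value and counts as a hit. On the breaking bond: the forecast of 2.05 Å for C9-C2 is 0.39 Å longer than the calculated value.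

Distances alone do not say what share of its change each bond has made, and for that a definition is needed: by bond order is meant the Wiberg bond order in the IAO basis, by charge the IAO charge, at B3LYP-D3(BJ)/def2-SVP on the data set's geometries. The calculation gives a C5-C9 bond order of 0.77 at the transition state and a C7-C2 bond order of 0.38. For the bond that is given up it gives a C9-C2 bond order of 0.75, and for the former double bond a C5-C7 bond order of 1.07. In shares of the change: C5-C9 has made 79% of its change in bond order, and C7-C2 has made 37% of its change in bond order. For the third bond, C9-C2 has made 30% of its change in bond order. On the two new bonds: at the transition state, C5-C9 is further along than C7-C2. The unevenness is expressed by a synchronicity of 0.69 at the transition state.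

Where, then, does the saddle point stand between the two sides? On the average, the three forming and breaking bonds have made 49% of their change in bond order on average at the transition state, and the saddle point is central.

Answer: a barrier of 57.4 kcal/mol in electronic energy at B3LYP-D3/TZVP in the gas phase (above the separate reactants, each as the data set optimised it on its own); a central transition state.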